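In `[CH:4]#[N+:2][CH2-:5].Clc1cccc(C[C:8]#[CH:7])c1>>Clc1cccc(C[C:8]2=[CH:7][CH:4]=[N:2][CH2:5]2)c1` the bonds to be made are C4-C7 and C5-C8, and no bond has to be broken outright. As drawn, from left to right, this step is a 1,3-dipolar cycloaddition of a nitrile ylide to an alkyne. The ylide is a three-atom chain: C4 carries one hydrogen and is triple-bonded to N2, N2 carries the formal positive charge, and C5 is a methylene end with the formal negative charge. The alkyne is terminal. C7 carries its hydrogen, and C8 carries a benzyl group whose ring has a chlorine in the meta position. C4-C7 joins the hydrogen-bearing end of the ylide to the terminal alkyne carbon, and C5-C8 joins the methylene end to the substituted alkyne carbon. The triple bond C7-C8 is a double bond in the product. New in the product is a neutral five-membered ring of N2, C4, C7, C8 and C5, with a carbon-nitrogen double bond between N2 and C4; C4 and C7 each bear one hydrogen, C5 bears two, and C8 bears the benzyl group. Barriers from the separated molecules, in electronic energy, in the gas phase, on geometries optimised at B3LYP-D3(BJ)/def2-SVP. +1.6 kcal/mol: by so much this step's barrier moves from B3LYP-D3(BJ)/def2-SVP, 6.3 kcal/mol, to B3LYP-D3(BJ)/def2-TZVP, 7.9 kcal/mol. In its class the 415 steps computed alike have a median move of +1.6 kcal/mol; eight of ten moves range from +1.3 kcal/mol to +2.2 kcal/mol: this step lies inside that span. The barrier at B3LYP-D3(BJ)/def2-TZVP of a next step computed alike is estimated by its barrier at B3LYP-D3(BJ)/def2-SVP with the class's median added, give or take 0.6 kcal/mol: eight of ten or more of the counted steps lay inside. Left as they are, this step's two barriers are 1.6 kcal/mol apart; after the median is added the sum, 7.9 kcal/mol, stands 0.0 kcal/mol away, within the allowance. This step is itself among the 415 steps counted.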